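`C[C:4](=O)[C@@H:9](O)[N:7]=[C:8]=O`

Among C4, C9, N7 and C8, which bonds have to be made and broken in `C[C:4](=O)[C@@H:9](O)[N:7]=[C:8]=O>>C[C:4](=O)[N:7]1[C:8](=O)[C@@H:9]1O`?

What changes in this step is this: a carbon-carbon bond forms, a carbon-nitrogen bond forms, a carbon-carbon bond breaks and a carbon-nitrogen double bond becomes a single bond; the class of this step holds steps that start from one molecule, taken from a public data set and computed anew, that share one pattern of such changes with it. Of a structure only the changing bonds, and which of them have an atom in common, decide on membership; 10 non-hydrogen atoms is the largest member's size.

What is the starting molecule? It is an open chain with no ring. C4 is a ketone carbon: it carries a methyl group and a doubly bonded oxygen, and it is joined to C9. C9 carries a hydroxyl group and a hydrogen, and it links C4 to N7. N7 is the nitrogen of an isocyanate group: it is doubly bonded to C8, and C8 is doubly bonded to its oxygen.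

Which bond goes where? C9-C4 breaks, and C9-C8 forms. C4-N7 forms, and N7-C8 drops to a single bond.

What is new in the product? It holds a ring of three atoms, made of N7, C8 and C9, with C8 as the ring's carbonyl carbon. The ring nitrogen now bears C4 as an acetyl group.

What do the reacting atoms form on the way? At the saddle point, C4, C9, C8 and N7 form a ring of four atoms.

Counted from the minimum at the reactant end of the path: electronic energies, gas phase, geometries from B3LYP-D3(BJ)/def2-SVP throughout. +1.0 kcal/mol: by so much this step's barrier moves from M06-2X/def2-TZVP, 84.5 kcal/mol, to ωB97M-V/def2-TZVP, 85.5 kcal/mol. Of its class 101 steps are computed alike: for them that move has a median of +0.7 kcal/mol, and eight of ten lie between -1.2 kcal/mol and +2.2 kcal/mol: this step lies inside that span. Here the allowance outweighs the class's median move, +0.7 kcal/mol; for a next step computed alike expect the barrier at ωB97M-V/def2-TZVP within 1.9 kcal/mol of its barrier at M06-2X/def2-TZVP plus the class's median: in the class itself that held for eight of ten or more of the steps. Left as it stands, this step's 84.5 kcal/mol at M06-2X/def2-TZVP lies 1.0 kcal/mol from its barrier at ωB97M-V/def2-TZVP; the class's median added gives a sum of 85.2 kcal/mol, 0.3 kcal/mol away: within the allowance. The 101 steps counted include this step.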